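Question: what barrier and what kind of saddle point belong to the step `C/[C:8](N)=[C:3](/N)[CH:5]=[C:4](N)N>>C[C@@:8]1(N)[C:4](N)(N)[CH:5]=[C:3]1N`?

The forecaster thought of a thermal ring closure, in which a conjugated diene would become a cyclobutene. The drawing shows an open chain of four carbons, running C8, C3, C5, C4, with one double bond between C8 and C3 and another between C5 and C4. C8 bears a methyl group and an amino group, C3 bears one amino group, C5 bears a hydrogen, and C4 bears two amino groups. In the drawn product C4-C8 forms and closes a ring of four carbons. C3-C8 drops to a single bond, C4-C5 drops to a single bond, and C3-C5 rises to a double bond. Every substituent stays on its carbon.

The forecaster pictured a four-electron closure in which the two end carbons would twist in the same sense until their lobes met in phase. It reasoned that strong donors on an end carbon could stabilise such a twisted geometry, so it expected a barrier lower than for a bare diene. The forecaster thought that this help would stay limited because the donors were not paired with acceptors. It also argued that packing so many groups around a four-membered ring would raise the energy of both the product and the saddle point. The forecaster judged that trading two conjugated double bonds, stabilised by nitrogen, for a four-membered ring would be uphill. It inferred that the saddle point would lie toward the product. The forecaster concluded that the forming bond would be fairly short for an electrocyclic closure and that the transition state would be late.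

Now to the calculation. Unless something else is named, an energy here is an electronic energy at ωB97M-V/def2-TZVP on geometries from B3LYP-D3(BJ)/def2-SVP in the gas phase, and a barrier is counted from the minimum at the reactant end of the path. The path itself comes first: the path has a single stage. The optimised structure at its summit has a single imaginary frequency of 312i cm-1. In the calculation, the climb along this path comes out as a barrier of 36.8 kcal/mol in electronic energy above the minimum at the reactant end of the path at ωB97M-V/def2-TZVP//B3LYP-D3(BJ)/def2-SVP in the gas phase. The blind forecast of 34.0 kcal/mol for the barrier in electronic energy above the minimum at the reactant end of the path at ωB97M-V/def2-TZVP//B3LYP-D3(BJ)/def2-SVP in the gas phase lies 2.8 kcal/mol under the calculated value. The calculation then gives a reaction energy of 10.5 kcal/mol in electronic energy between the minima at the two ends of the path at ωB97M-V/def2-TZVP//B3LYP-D3(BJ)/def2-SVP in the gas phase for the step.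

The new ring bond comes next, with computed values of C4-C8 at 1.61 Å at the product end of the path and C4-C8 at 2.16 Å at the transition state. The forecast of 2.12 Å for C4-C8 is 0.04 Å shorter than the calculated value and counts as a hit.

Last comes the state of the bonds at the summit. By bond order is meant the Wiberg bond order in the IAO basis, by charge the IAO charge, at B3LYP-D3(BJ)/def2-SVP. The new ring bond has a bond order of 0.40 for C4-C8 at the transition state, and C4-C8 stands at 44% of its change in bond order. The three bonds of the chain stand at a bond order of 1.18 for C3-C8, a bond order of 1.50 for C3-C5 and a bond order of 1.18 for C4-C5. The blind forecast that the transition state would be late does not hold: this is a central transition state.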